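The bonds to look for in `Clc1ccc(-c2cccc[c:8]2[N+:2]#[C-:1])cc1>>Clc1ccc(-c2cccc[c:8]2[C:1]#[N:2])cc1` are C8-C1, which forms, and C8-N2, which breaks. As drawn, from left to right, this step is a rearrangement of an isocyanide to a nitrile.

Take the left-hand molecule. It is a biphenyl: two benzene rings joined through one carbon-carbon single bond, which I will call the junction. One ring has a chlorine on the carbon straight across from the junction. The other ring has its isocyano group on C8, the ring carbon right beside the junction. C8 has two ring neighbours, the junction carbon on one side and a carbon bearing a hydrogen on the other, and its third partner is N2. N2 is bonded to C8 and triple-bonded to C1. C1 is the end of the group, with N2 as its only neighbour. As drawn, N2 carries a formal plus charge and C1 a formal minus charge.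

The right-hand molecule is a biphenyl too, with a cyano group on C8. The atom on the ring is C1 here: it is bonded to C8 and triple-bonded to N2. The two molecules are isomers, with the same atoms on both sides. As drawn, neither atom of the cyano group carries a formal charge. N2 is the end of the group, with C1 as its only neighbour.

The comparison is of electronic energies in the gas phase; reaction energies are differences between the reactant and the product, each at its lowest located minimum; the two levels differ in how the energy is computed, not in the structures: the geometries are those of B3LYP-D3(BJ)/def2-SVP. From B3LYP-D3(BJ)/def2-SVP to ωB97M-V/def2-TZVP this step's reaction energy goes from -19.4 kcal/mol to -20.0 kcal/mol; that is a shift of -0.6 kcal/mol. Among the 192 steps counted for this class, shifts run from -0.6 kcal/mol to -0.3 kcal/mol in eight cases of ten, with a median of -0.5 kcal/mol; this step, one of those counted, lies at the lower end of that span. On a further step of the class, take 0.5 kcal/mol off the value at B3LYP-D3(BJ)/def2-SVP, and the result estimates that step's reaction energy at ωB97M-V/def2-TZVP, give or take 0.2 kcal/mol, that span's farthest reach from its median; such a margin covers the move from one level to the other and says nothing of the error left at the second. This step by the rule: -19.4 kcal/mol less 0.5 kcal/mol comes to -19.9 kcal/mol, where ωB97M-V/def2-TZVP gives -20.0 kcal/mol, a gap of 0.1 kcal/mol, inside the margin.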